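What barrier does this ketene and aldehyde step have, and what number comes out at each level of theory?

Let us begin with the drawn reaction: `CO[C:7](C)=[C:4]=O.C1COC(C[CH:8]=[O:3])O1>>CO[C@@:7]1(C)[C:4](=O)[O:3][C@H:8]1CC1OCCO1`. In the left-hand molecule, C7 carries a methoxy group and a methyl group, and it is double-bonded to C4, which in turn is double-bonded to an oxygen atom. In the right-hand molecule, C8 is the aldehyde carbon: it holds a hydrogen atom, is double-bonded to O3, and is attached to a methylene group. That methylene group leads to a five-membered ring with two oxygen atoms. Neither C7 nor C4 carries a hydrogen atom.

Now compare the two sides. C7-C8 forms and C4-O3 forms. C7-C4 drops to a single bond, and C8-O3 drops to a single bond. The product `CO[C@@]1(C)C(=O)O[C@H]1CC1OCCO1` contains a four-membered ring, and the five-membered ring is still there.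

As drawn, from left to right, this step is a [2+2] cycloaddition of a ketene with a carbonyl compound to a beta-lactone.

How high is the saddle point, how much energy separates the two sides, and how far do those numbers differ from level to level? The saddle point and the minima on both sides were optimised at B3LYP-D3(BJ)/def2-SVP, and every other level here is a single point on those structures. Unless something else is named, an energy here is an electronic energy at B3LYP-D3(BJ)/def2-SVP in the gas phase, and a barrier is counted from the separated molecules.

For the geometry's own level, the calculation gives a 13.1 kcal/mol barrier in electronic energy above the separated molecules at B3LYP-D3(BJ)/def2-SVP in the gas phase. Across the whole step it finds a reaction energy of -44.5 kcal/mol in electronic energy between the separate, relaxed molecules of the two sides at B3LYP-D3(BJ)/def2-SVP in the gas phase.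

What do the single points give? We can take them one functional after another, starting with the single point that shares the geometry's functional. That one yields a 20.1 kcal/mol barrier in electronic energy above the separated molecules at B3LYP/6-31G(d)//B3LYP-D3(BJ)/def2-SVP in the gas phase. For the whole step, the same single point has a reaction energy of -37.1 kcal/mol in electronic energy between the separate, relaxed molecules of the two sides at B3LYP/6-31G(d)//B3LYP-D3(BJ)/def2-SVP in the gas phase. Set against B3LYP-D3(BJ)/def2-SVP, B3LYP/6-31G(d)//B3LYP-D3(BJ)/def2-SVP raises the barrier, counted from the separated molecules, by 7.0 kcal/mol, both in electronic energy in the gas phase.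

Next, a different functional on the same basis set gives a 10.8 kcal/mol barrier in electronic energy above the separated molecules at PBE0-D3(BJ)/def2-SVP//B3LYP-D3(BJ)/def2-SVP in the gas phase. Its figure for the whole step is a reaction energy of -52.0 kcal/mol in electronic energy between the separate, relaxed molecules of the two sides at PBE0-D3(BJ)/def2-SVP//B3LYP-D3(BJ)/def2-SVP in the gas phase. Set against B3LYP-D3(BJ)/def2-SVP, PBE0-D3(BJ)/def2-SVP//B3LYP-D3(BJ)/def2-SVP lowers the barrier, counted from the separated molecules, by 2.3 kcal/mol, both in electronic energy in the gas phase.

Two single points remain, and they share one functional, so we can take them one basis set after the other. The first yields a 20.6 kcal/mol barrier in electronic energy above the separated molecules at ωB97X-D/6-311+G(d,p)//B3LYP-D3(BJ)/def2-SVP in the gas phase. Its figure for the whole step is a reaction energy of -43.6 kcal/mol in electronic energy between the separate, relaxed molecules of the two sides at ωB97X-D/6-311+G(d,p)//B3LYP-D3(BJ)/def2-SVP in the gas phase. Set against B3LYP-D3(BJ)/def2-SVP, ωB97X-D/6-311+G(d,p)//B3LYP-D3(BJ)/def2-SVP raises the barrier, counted from the separated molecules, by 7.5 kcal/mol, both in electronic energy in the gas phase.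

The remaining single point gives a 21.2 kcal/mol barrier in electronic energy above the separated molecules at ωB97X-D/def2-TZVP//B3LYP-D3(BJ)/def2-SVP in the gas phase. For the whole step, it has a reaction energy of -42.7 kcal/mol in electronic energy between the separate, relaxed molecules of the two sides at ωB97X-D/def2-TZVP//B3LYP-D3(BJ)/def2-SVP in the gas phase. Set against B3LYP-D3(BJ)/def2-SVP, ωB97X-D/def2-TZVP//B3LYP-D3(BJ)/def2-SVP raises the barrier, counted from the separated molecules, by 8.1 kcal/mol, both in electronic energy in the gas phase.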